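The question is what "the barrier" of the step `C[O-:7].C[S@+:6](Cc1ccc([N+](=O)[O-])cc1)[CH3:1]>>C[O:7][CH3:1].C[S:6]Cc1ccc([N+](=O)[O-])cc1` means, given that one saddle point can be quoted as several correct numbers.

The bond O7-C1 forms and the bond C1-S6 breaks. O7 is the negatively charged oxygen of `C[O-:7]`, and C1 is a methyl carbon on the positively charged sulfur S6 of `C[S+:6]([CH3:1])Cc1ccc([N+](=O)[O-])cc1`. S6 keeps its other two carbon substituents and ends up neutral in `CSCc1ccc([N+](=O)[O-])cc1`, while O7 and C1 end up in `COC`. The step drawn here, read from left to right, is a bimolecular nucleophilic substitution at an onium salt by an anion.

Three things are open. How high is the saddle point? Where does it stand in each kind of energy? From which starting point is it counted?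

Unless something else is named, an energy here is an electronic energy at ωB97M-V/def2-TZVP on geometries from B3LYP-D3(BJ)/ma-def2-SVP (with p functions on hydrogen) in a conductor-like polarizable continuum model of acetonitrile and a barrier is counted from the separated molecules; the geometries were optimised in that medium too. On that convention the step has a 5.2 kcal/mol barrier at ωB97M-V/def2-TZVP//B3LYP-D3(BJ)/ma-def2-SVP (with p functions on hydrogen) in a conductor-like polarizable continuum model of acetonitrile, in electronic energy, above the separated molecules.

Now the kinds of energy, one after the other. Next in line stands a 5.4 kcal/mol barrier at ωB97M-V/def2-TZVP//B3LYP-D3(BJ)/ma-def2-SVP (with p functions on hydrogen) in a conductor-like polarizable continuum model of acetonitrile, in electronic energy with zero-point energy, above the separated molecules. After it comes a 5.7 kcal/mol barrier at ωB97M-V/def2-TZVP//B3LYP-D3(BJ)/ma-def2-SVP (with p functions on hydrogen) in a conductor-like polarizable continuum model of acetonitrile, in enthalpy, above the separated molecules. Then the calculation places the saddle point at a 13.4 kcal/mol barrier at ωB97M-V/def2-TZVP//B3LYP-D3(BJ)/ma-def2-SVP (with p functions on hydrogen) in a conductor-like polarizable continuum model of acetonitrile, in free energy (harmonic, 1 atm), above the separated molecules.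

The treatment of low modes after Grimme gives each vibration an entropy between that of a harmonic oscillator and that of a free rotor, the closer to the rotor the softer the vibration, and it leaves zero-point energy and enthalpy harmonic. This treatment brings a 15.0 kcal/mol barrier at ωB97M-V/def2-TZVP//B3LYP-D3(BJ)/ma-def2-SVP (with p functions on hydrogen) in a conductor-like polarizable continuum model of acetonitrile, in free energy (low modes after Grimme, 1 atm), above the separated molecules.

The standard state is the remaining choice. For the harmonic vibrations the alternative reads as an 11.5 kcal/mol barrier at ωB97M-V/def2-TZVP//B3LYP-D3(BJ)/ma-def2-SVP (with p functions on hydrogen) in a conductor-like polarizable continuum model of acetonitrile, in free energy (harmonic, 1 M), above the separated molecules. For the low-mode treatment the counterpart is a 13.1 kcal/mol barrier at ωB97M-V/def2-TZVP//B3LYP-D3(BJ)/ma-def2-SVP (with p functions on hydrogen) in a conductor-like polarizable continuum model of acetonitrile, in free energy (low modes after Grimme, 1 M), above the separated molecules.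

From where is the barrier counted? A second starting point gives a 19.0 kcal/mol barrier at ωB97M-V/def2-TZVP//B3LYP-D3(BJ)/ma-def2-SVP (with p functions on hydrogen) in a conductor-like polarizable continuum model of acetonitrile, in electronic energy, above the complex of the two partners. On the same starting point the calculation also has an 18.5 kcal/mol barrier at ωB97M-V/def2-TZVP//B3LYP-D3(BJ)/ma-def2-SVP (with p functions on hydrogen) in a conductor-like polarizable continuum model of acetonitrile, in free energy (harmonic, 1 atm), above the complex of the two partners.

How far apart do the two zeros lie? Counted from the complex of the two partners the barrier in electronic energy at B3LYP-D3(BJ)/ma-def2-SVP (with p functions on hydrogen) in a conductor-like polarizable continuum model of acetonitrile is 9.9 kcal/mol higher than counted from the separated molecules. One caution: in a basis of this size each partner borrows the other's basis functions once the two are close, which lowers the complex and the transition state by a few kcal/mol against the separated molecules (basis-set superposition).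

Where does the step lead? The step has a reaction energy of -36.6 kcal/mol at ωB97M-V/def2-TZVP//B3LYP-D3(BJ)/ma-def2-SVP (with p functions on hydrogen) in a conductor-like polarizable continuum model of acetonitrile, in electronic energy, between the minima at the two ends of the path. It also has a reaction energy of -36.7 kcal/mol at B3LYP-D3(BJ)/ma-def2-SVP (with p functions on hydrogen) in a conductor-like polarizable continuum model of acetonitrile, in electronic energy, between the minima at the two ends of the path.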